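As drawn, the diene `Cl/[CH:3]=[CH:4]/[CH:5]=[CH2:9]` carries a chlorine atom on C3 and ends in an unsubstituted methylene at C9. Its partner `CC/[CH:8]=[CH:2]/C=O` has an ethyl group on C8 and an aldehyde group on C2. The new bonds are C9-C2 and C3-C8, and the reacting atoms make up a ring of six at an exo saddle point; the product is `CC[C@H]1[C@@H](Cl)C=CC[C@@H]1C=O`.

The forecaster reasoned that chlorine would do next to nothing to speed the step. It thought that the aldehyde group should help, while the ethyl group on C8 was expected to push electron density back and to hamper bond formation there. The forecaster judged that joining the chlorine-bearing carbon to the ethyl-bearing carbon should be the poorer electronic match of the two possible pairings, and the climb was expected to be elevated. For the reaction energy, the forecaster argued that trading two pi bonds for two sigma bonds in an unstrained ring should release much energy, which lost conjugation was expected to temper.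

A convention comes before any energy: unless something else is named, an energy here is an electronic energy at ωB97M-V/def2-TZVP on geometries from B3LYP-D3(BJ)/def2-SVP in the gas phase, and a barrier is counted from the separated molecules. For this saddle point the calculation gives an 18.9 kcal/mol barrier in electronic energy above the separated molecules at ωB97M-V/def2-TZVP//B3LYP-D3(BJ)/def2-SVP in the gas phase. On the height of the climb, the blind forecast of 24.0 kcal/mol for the barrier in electronic energy above the separated molecules at ωB97M-V/def2-TZVP//B3LYP-D3(BJ)/def2-SVP in the gas phase was 5.1 kcal/mol too high. The two sides are separated by a -42.8 kcal/mol reaction energy in electronic energy between the separate, relaxed molecules of the two sides at ωB97M-V/def2-TZVP//B3LYP-D3(BJ)/def2-SVP in the gas phase. The blind forecast of -33.0 kcal/mol for the reaction energy in electronic energy between the separate, relaxed molecules of the two sides at ωB97M-V/def2-TZVP//B3LYP-D3(BJ)/def2-SVP in the gas phase was 9.8 kcal/mol too high.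

The same saddle point can be quoted in other kinds of energy. Including zero-point energy yields a 20.9 kcal/mol barrier in electronic energy with zero-point energy above the separated molecules at ωB97M-V/def2-TZVP//B3LYP-D3(BJ)/def2-SVP in the gas phase. The enthalpy version is a 20.0 kcal/mol barrier in enthalpy above the separated molecules at ωB97M-V/def2-TZVP//B3LYP-D3(BJ)/def2-SVP in the gas phase. The free energy of activation is the difference in free energy between the saddle point and the chosen starting state, thermal and entropic terms included, and it is the quantity that enters a rate expression. In the harmonic treatment one finds a 34.5 kcal/mol barrier in free energy (harmonic, 1 atm) above the separated molecules at ωB97M-V/def2-TZVP//B3LYP-D3(BJ)/def2-SVP in the gas phase. With the low modes handled differently the result is a 35.0 kcal/mol barrier in free energy (low modes after Grimme, 1 atm) above the separated molecules at ωB97M-V/def2-TZVP//B3LYP-D3(BJ)/def2-SVP in the gas phase. Changing the standard state of that last quantity leaves a 33.1 kcal/mol barrier in free energy (low modes after Grimme, 1 M) above the separated molecules at ωB97M-V/def2-TZVP//B3LYP-D3(BJ)/def2-SVP in the gas phase.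

The level of theory is the remaining variable: on the geometries optimised at B3LYP-D3(BJ)/def2-SVP, the saddle point's and those of the minima on both sides, the barrier in electronic energy above the separated molecules in the gas phase comes to 11.8 kcal/mol at B3LYP-D3(BJ)/def2-SVP, 14.2 kcal/mol at M06-2X/6-31G(d), 18.6 kcal/mol at ωB97X-D/6-311+G(d,p) and 18.9 kcal/mol at ωB97M-V/def2-TZVP. Against the geometry's own level, going from B3LYP-D3(BJ)/def2-SVP to M06-2X/6-31G(d)//B3LYP-D3(BJ)/def2-SVP, in electronic energy in the gas phase, raises the barrier, counted from the separated molecules, by 2.4 kcal/mol. Likewise, going from B3LYP-D3(BJ)/def2-SVP to ωB97X-D/6-311+G(d,p)//B3LYP-D3(BJ)/def2-SVP, in electronic energy in the gas phase, raises the barrier, counted from the separated molecules, by 6.8 kcal/mol.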